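Student: In `N#CC[C:1]#[N+:9][S-:6].COC(=O)[C:5](SC)=[CH2:8]>>COC(=O)[C@@:5]1(SC)[C:1](CC#N)=[N:9][S:6][CH2:8]1`, which bonds have to be made and broken, and how high is the barrier of this step?

Tutor: The bonds to make are C1-C5 and S6-C8; the bonds that change in order are C1-N9, from triple to double, and C5-C8, from double to single.

The step drawn here, read from left to right, is a 1,3-dipolar cycloaddition of a nitrile sulfide to an alkene.

Take the two molecules one at a time. In the nitrile sulfide `N#CC[C:1]#[N+:9][S-:6]` the reacting chain runs from C1 through N9 to S6, with a formal positive charge drawn on N9 and a formal negative charge on S6. S6 is bonded to N9 alone. C1 bears a cyanomethyl group, a methylene carrying a cyano group, and none of the bonds in that group changes. The alkene `COC(=O)[C:5](SC)=[CH2:8]` has two different ends. C8 is a methylene end with two hydrogens. C5 is the substituted end: it bears a methylthio group and a methyl ester group, and it has no hydrogen. The labels pair the ends in one way: C1, the carbon end of the chain, goes to C5, and S6, the sulfur end, goes to C8.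

The product `COC(=O)[C@:5]1(SC)[CH2:8][S:6][N:9]=[C:1]1CC#N` has one new ring, a five-membered ring of C1, N9, S6, C8 and C5, and it has no formal charges. C5 now bears four groups, the ester, the methylthio group, C1 and C8, and the drawing gives it one configuration. C1 bears the cyanomethyl group, C5 and its double bond to N9. C8 is a methylene between C5 and S6.

The geometries come from B3LYP-D3(BJ)/def2-SVP; the barriers, electronic energies in the gas phase, count from the complex of the two partners. The barriers here count from the complex to which the two molecules first bind: at B3LYP-D3(BJ)/def2-SVP it lies 15.5 kcal/mol below them, and from them the barrier would read -6.9 kcal/mol, a negative number. The depth of the complex is no sharp number here: in a double-zeta basis close partners borrow each other's basis functions, and that lowers both the complex and the transition state by a few kcal/mol against the separated molecules. The barrier of this step: 8.6 kcal/mol at B3LYP-D3(BJ)/def2-SVP; 10.0 kcal/mol at ωB97M-V/def2-TZVP; the move, +1.4 kcal/mol. Of its class 667 steps are computed alike: for them that move has a median of +2.8 kcal/mol, and eight of ten lie between +1.7 kcal/mol and +4.0 kcal/mol: this step lies under the lower end of that span. For a next step of this class computed alike: add the class's median to the barrier at B3LYP-D3(BJ)/def2-SVP and allow for 1.2 kcal/mol: in eight of ten or more of these steps the sum lay that near the barrier at ωB97M-V/def2-TZVP. For this step the sum did not come within the allowance: 11.4 kcal/mol, 1.4 kcal/mol from its barrier at ωB97M-V/def2-TZVP; taken as it is, the barrier at B3LYP-D3(BJ)/def2-SVP misses that at ωB97M-V/def2-TZVP by 1.4 kcal/mol; this step is one of the 667 steps counted.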